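`Cl[C:2]#[N+:1][O-:8].CC[C:7](C(C)(C)C)=[S:3]>>CC[C@:7]1(C(C)(C)C)[O:8][N:1]=[C:2](Cl)[S:3]1`

`Cl[C:2]#[N+:1][O-:8].CC(C)(C)[C:7](c1ncco1)=[S:3]>>CC(C)(C)[C@:7]1(c2ncco2)[O:8][N:1]=[C:2](Cl)[S:3]1`

One class holds both reactions shown: taken from left to right as drawn, either one is a 1,3-dipolar cycloaddition of a nitrile oxide to a thiocarbonyl group.

Note to self, what the ethyl member and the oxazol-2-yl member share: the left-hand side of each holds the same nitrile oxide, with chlorine on C2, a triple bond from C2 to N1, a formal plus charge on N1 and a formal minus charge on O8. Its partner in each is a thioketone with a tert-butyl group on C7 and a double bond from C7 to S3. The right-hand side of each is one neutral molecule built on a five-membered ring, running C7, O8, N1, C2, S3 and back to C7.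

Two bonds form, the same two in both reactions: C2-S3 and O8-C7. Nothing between the labelled atoms breaks outright. S3-C7 drops to a single bond, and C2-N1 is drawn as a double bond on the right-hand side. The formal charges on N1 and O8 are gone.

The one group that changes sits on C7: an ethyl group in the ethyl member, and in the oxazol-2-yl member an oxazole ring joined through the carbon between its oxygen and its nitrogen. Either way it stands directly on an atom whose bonds change. On the left-hand side that atom is the thiocarbonyl carbon, bonded to S3. On the right-hand side the group is a substituent on ring atom C7, which is bonded to both O8 and S3.

The level B3LYP-D3(BJ)/def2-SVP and electronic energy are common to the four reaction energies; the same structures, those optimised in the gas phase, are used in both media; two reaction energies within 1.0 kcal/mol of each other are too close to call; otherwise the more negative one is named as the lower; either member's reaction energy is a difference between the separate, relaxed molecules of the two sides: right-hand side less left-hand side.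

In the gas phase the ethyl member shows a reaction energy of -50.7 kcal/mol, the oxazol-2-yl member one of -45.6 kcal/mol: a difference of 5.1 kcal/mol, and the ethyl member lies lower.

Taken in a conductor-like polarizable continuum model of toluene, the reaction energy is -49.5 kcal/mol in the ethyl member's case and -44.3 kcal/mol in the oxazol-2-yl member's; the two differ by 5.2 kcal/mol, with the ethyl member the lower.

Subtracting the ethyl member's reaction energy from the oxazol-2-yl member's gives the energy of a formal exchange: the oxazol-2-yl member's reaction forwards, the ethyl member's backwards.

On going from the gas phase to the conductor-like model of toluene the reaction energy of the ethyl member shifts by +1.2 kcal/mol, the one of the oxazol-2-yl member by +1.3 kcal/mol; the difference between the two changes by 0.1 kcal/mol, from +5.1 kcal/mol to +5.2 kcal/mol.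

For 83 pairs from 59 reactions of the class, a pair's difference changes by a median of 0.1 kcal/mol, against 1.0 kcal/mol for a reaction energy alone, both as sizes; in eight pairs out of ten the change is 0.5 kcal/mol or less; for the 55 pairs that can be ranked in the gas phase, the ranking in the conductor-like model of toluene is the same in 53, reversed in none and too close to call in 2; this pair is part of that count.

On a further pair from this class, carry the difference in the gas phase over unchanged; eight times out of ten the difference in the conductor-like model of toluene lies within 0.5 kcal/mol of that; of the 55 ranked pairs the ranking survives in 53; one reaction energy alone shifts by 1.0 kcal/mol in the median, at least double the 0.1 kcal/mol of a difference; the 0.5 kcal/mol reflects how the differences scatter, not how accurate the continuum model is.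

In this pair the difference changes by 0.1 kcal/mol, within the rule's 0.5 kcal/mol; in the gas phase as in the conductor-like model of toluene, the lower reaction energy belongs to the ethyl member.

How often such an estimate holds was counted on some computed cases of the class; for further cases it may hold less often.

On the same geometries the more reliable ωB97M-V/def2-TZVP gives gas-phase reaction energies of -57.9 kcal/mol for the ethyl member and -54.8 kcal/mol for the oxazol-2-yl member.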